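Start with what is drawn, group by group. One reactant, `C1COC([C:7]#[N+:9][S-:4])O1`, has a short chain of three atoms at its working end: S4, N9 and C7. S4 sits at the tip and carries a formal minus charge, N9 sits in the middle and carries a formal plus charge, and C7 is joined to N9 by a triple bond. On C7 hangs a five-membered ring with two oxygens and two methylene groups, attached through the ring carbon that stands between the two oxygens. The other reactant, `FC(F)(F)[C:8]#[CH:5]`, is a terminal alkyne: its triple bond runs between C8 and C5, C8 bears the trifluoromethyl group, and C5 bears a single hydrogen.

The product as drawn is `FC(F)(F)[c:8]1[s:4][n:9][c:7](C2OCCO2)[cH:5]1`. Count the atoms of its new five-membered ring: S4, N9 and C7 come from one reactant, C8 and C5 from the other. Nothing leaves, and every atom on the left turns up on the right. The trifluoromethyl group stays on C8, now right next to S4, and the oxygen ring stays on C7, now right next to N9, with the hydrogen on C5 between them. Two bonds form to get there: C7-C5 and S4-C8. The bonds C7-N9 and C5-C8, drawn triple on the left, lie inside the ring on the right.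

The step drawn here, read from left to right, is a 1,3-dipolar cycloaddition of a nitrile sulfide to an alkyne.

That leaves a few things open. Where on the path does the transition state lie? How high is it? Do the two new bonds change together or one after the other? In how many stages does the path run?

One note before walking the path: what follows is electronic energy at B3LYP-D3(BJ)/def2-SVP in the gas phase wherever nothing else is named, with each barrier counted from the complex of the two partners. Bond orders are Wiberg bond orders in the IAO basis.

The two gaps to keep an eye on are the ones that have to close, between C7 and C5 and between S4 and C8. 2% into the stretch of the path in which the bonds change, the electronic energy at B3LYP-D3(BJ)/def2-SVP in the gas phase stands at 5.7 kcal/mol above the complex of the two partners; C7-C5 is 2.59 Å long (bond order 0.07), S4-C8 is 2.98 Å long (0.07).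

Next comes the top of the climb, the number a synthetic chemist looks for. Where does it sit? The transition state comes at 22% of the stretch of the path in which the bonds change, and judged by how far the bond changes have come, the transition state is early. And how high is it? In the calculation the step has a barrier in electronic energy above the complex of the two partners at B3LYP-D3(BJ)/def2-SVP in the gas phase that comes to 8.2 kcal/mol. Beside it stands a barrier in electronic energy above the complex of the two partners at ωB97M-V/def2-TZVP//B3LYP-D3(BJ)/def2-SVP in the gas phase that comes to 10.2 kcal/mol.

Now back to the two new bonds: together or one after the other? C7-C5 and S4-C8 are about equally far along at the transition state. The same question can be put to the midpoint of each change. C7-C5 reaches half of its change at 44% of the stretch of the path in which the bonds change, and S4-C8 reaches half of its change at 51% of that stretch.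

And the number of stages? The path runs in one stage.

For a final look, take the same two gaps and their bond orders again. 25% into the stretch of the path in which the bonds change, the electronic energy at B3LYP-D3(BJ)/def2-SVP in the gas phase stands at 8.1 kcal/mol above the complex of the two partners; C7-C5 is 2.25 Å long (bond order 0.26), S4-C8 is 2.77 Å long (0.22). At 25% of that stretch the path is not yet at its end: the energy there lies 89.6 kcal/mol above the minimum at the product end of the path. The step has a reaction energy in electronic energy between the minima at the two ends of the path at B3LYP-D3(BJ)/def2-SVP in the gas phase that comes to -81.5 kcal/mol. For steps of this kind the more reliable ωB97M-V/def2-TZVP puts the reaction energy about 8 kcal/mol lower than B3LYP-D3(BJ)/def2-SVP does, which would make it about -90 kcal/mol for this step.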